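The bonds to make and break stand in `COC(OC)[CH2:7][OH:9].C[N:6]=[CH2:5]>>COC(OC)[CH:7]=[O:9].C[NH:6][CH3:5]`: H7-C5 and H9-N6 form, H7-C7 and O9-H9 break. The step drawn here, read from left to right, is an uncatalysed transfer of two hydrogens from an alcohol to an imine. On the left stands the alcohol `COC([CH2:7][OH:9])OC`. Its C7 carries O9, with H9 on that oxygen, along with H7, another hydrogen, and a neighbouring carbon that bears two methoxy groups and one hydrogen. Its partner, the imine `[CH2:5]=[N:6]C`, has a methylene end at C5, double-bonded to N6, and N6 carries a methyl group. H9 passes from O9 to N6. H7 passes from C7 to C5, and C5 becomes a methyl group. C7-O9 rises to a double bond, and C7 ends as an aldehyde carbon with one hydrogen, still attached to the carbon with the two methoxy groups, in `COC([CH:7]=[O:9])OC`. C5-N6 drops to a single bond in `C[NH:6][CH3:5]`, where N6 bears the former H9 and two methyl groups. Every species is drawn neutral. Every structure stays as optimised in the gas phase; a solvent model changes the energy alone; the zero of every barrier is the separated molecules; the level is B3LYP-D3(BJ)/def2-SVP throughout, and the kind of energy is electronic. This step has a barrier of 18.2 kcal/mol in the gas phase and one of 19.1 kcal/mol in a conductor-like polarizable continuum model of acetonitrile: the change of medium shifts the barrier by +0.9 kcal/mol. Across the 167 steps counted in this class, the median of the shifts is +1.3 kcal/mol, and +0.6 kcal/mol to +1.9 kcal/mol is the span of eight in ten; this step belongs to those counted and lies within that span. Turning to a further step of this class, to get the barrier in the conductor-like model of acetonitrile, add 1.3 kcal/mol to the one in the gas phase; the margin on that is 0.7 kcal/mol (so far does the span reach from its median); the margin takes up the spread of the shift: how near a continuum model comes to a real solvent is another matter; with 0.7 kcal/mol of margin on 1.3 kcal/mol, eight cases of ten share the sign of the shift, while its size runs from +0.6 kcal/mol to +1.9 kcal/mol. On the present step 18.2 kcal/mol plus 1.3 kcal/mol comes out at 19.5 kcal/mol, while the conductor-like model of acetonitrile gives 19.1 kcal/mol; the gap, 0.4 kcal/mol, lies inside the margin; the barrier in the gas phase, left as it is, lies 0.9 kcal/mol from the value computed in the conductor-like model of acetonitrile. This step's gas-phase barrier is better taken from ωB97M-V/def2-TZVP, which on the same geometries gives 29.1 kcal/mol.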